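`CC(=O)/[CH:2]=[N+:9](\C)[CH2-:1].C[CH:3]=[CH2:4]>>CC(=O)[C@@H:2]1[N:9](C)[CH2:1][C@H:3](C)[CH2:4]1`

`CC(=O)/[CH:2]=[N+:9](\C)[CH2-:1].O=[N+]([O-])[CH:3]=[CH2:4]>>CC(=O)[C@@H:2]1[N:9](C)[CH2:1][C@H:3]([N+](=O)[O-])[CH2:4]1`

One class holds both reactions shown: taken from left to right as drawn, either one is a 1,3-dipolar cycloaddition of an azomethine ylide to an alkene.

The methyl member and the nitro member share one left-hand molecule, the azomethine ylide: N9, formally positive, bears a methyl group, is doubly bonded to C2, which bears an acetyl group, and is singly bonded to C1, a methylene end with a formal negative charge. Beside it stands an alkene, with C3 doubly bonded to C4, and C4 is a methylene end. The right-hand side of each reaction holds one molecule, a saturated five-membered ring whose ring atoms in sequence are N9, C1, C3, C4 and C2. Two bonds form, the same two in both members: C2-C4 and C1-C3. The alkene's C4-C3 drops to a single bond, the ylide's carbon-nitrogen double bond is gone, and C1 and N9 carry no formal charge on the right-hand side. The one group that is changed is the substituent on C3: a methyl group in the methyl member, a nitro group in the nitro member. On each side it stands directly on C3, an atom whose bonds change.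

Only the level changes; the reaction energies stay electronic and in the gas phase; lower means further towards the negative; at 1.0 kcal/mol or less apart, two reaction energies are too close to call; either member's reaction energy is a difference between the separate, relaxed molecules of the two sides: right-hand side less left-hand side; the four numbers rest on the structures optimised at B3LYP-D3(BJ)/def2-SVP.

At M06-2X/def2-TZVP, -56.1 kcal/mol is computed as the reaction energy of the methyl member, -59.9 kcal/mol as that of the nitro member; the difference comes to 3.8 kcal/mol, and the lower value belongs to the nitro member.

Taken at ωB97M-V/def2-TZVP, the reaction energy is -60.8 kcal/mol in the methyl member's case and -64.8 kcal/mol in the nitro member's: the nitro member is lower in reaction energy by 4.0 kcal/mol.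

On paper, the nitro member's reaction forwards and the methyl member's backwards add up to an exchange, whose energy is the nitro member's reaction energy less the methyl member's.

The shifts from M06-2X/def2-TZVP to ωB97M-V/def2-TZVP are -4.7 kcal/mol (the methyl member) and -4.9 kcal/mol (the nitro member): the difference goes from -3.8 kcal/mol to -4.0 kcal/mol, a change of 0.2 kcal/mol.

In this class, where 603 pairs of 487 reactions are counted, a pair's difference changes by a median of 0.3 kcal/mol, against 4.4 kcal/mol for a reaction energy alone, both as sizes; in eight pairs out of ten the change is 0.7 kcal/mol or less; of 473 pairs with a lower member at M06-2X/def2-TZVP, that member is still the lower at ωB97M-V/def2-TZVP in 445, the other one in none, and the call is too close in 28; this pair was itself counted for the class.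

If a further pair from the class is to be judged, take the difference at ωB97M-V/def2-TZVP to be its value at M06-2X/def2-TZVP: within 0.7 kcal/mol of that value eight times out of ten; the lower member stays the lower in 445 of 473 pairs that can be ranked; single reaction energies are shifted at least twice as much, 4.4 kcal/mol against 0.3 kcal/mol in the median; what is measured is the change of level, not the error of either level.

Carried over unchanged, this pair's difference would be off by 0.2 kcal/mol, within the 0.7 kcal/mol allowed; at M06-2X/def2-TZVP as at ωB97M-V/def2-TZVP, the lower reaction energy belongs to the nitro member.

How often such an estimate holds was counted on some computed cases of the class; for further cases it may hold less often.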